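Student: For `CC(C)(C)c1cn[c:3]([N:8]=[N+:5]=[N-:7])[n:6]c1>>CC(C)(C)c1cn[c:3]2[n:8][n:5][n:7][n:6]2c1`, which number is "the barrier"?

Tutor: Start with the bonds. N6-N7 forms, and as drawn no bond breaks. N7 is the terminal nitrogen of the azide group on C3, and N6 is the ring nitrogen bonded to C3. The product carries a five-membered ring fused to the six-membered ring of the reactant. The step drawn here, read from left to right, is an azide-tetrazole ring closure.

That leaves several questions. How high is the saddle point? How far does its height move from one kind of energy to the next? From which point is it counted? And where does the step end?

We need one convention to begin with: the setting, unless another is named: electronic energy, ωB97M-V/def2-TZVP//B3LYP-D3(BJ)/def2-SVP, the gas phase, with a barrier measured from the reactant at its lowest located minimum. The calculation puts the saddle point at a 23.5 kcal/mol barrier at ωB97M-V/def2-TZVP//B3LYP-D3(BJ)/def2-SVP in the gas phase, in electronic energy, above the reactant at its lowest located minimum.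

Now walk through the kinds of energy, beginning from that bare electronic value. Zero-point energy enters next, with a 22.9 kcal/mol barrier at ωB97M-V/def2-TZVP//B3LYP-D3(BJ)/def2-SVP in the gas phase, in electronic energy with zero-point energy, above the reactant at its lowest located minimum. Enthalpy brings a 22.3 kcal/mol barrier at ωB97M-V/def2-TZVP//B3LYP-D3(BJ)/def2-SVP in the gas phase, in enthalpy, above the reactant at its lowest located minimum. At the level used for the geometry, going from electronic energy to enthalpy at B3LYP-D3(BJ)/def2-SVP in the gas phase lowers the barrier, counted from the reactant at its lowest located minimum, by 1.2 kcal/mol. Free energy with every mode treated as harmonic comes out as a 23.8 kcal/mol barrier at ωB97M-V/def2-TZVP//B3LYP-D3(BJ)/def2-SVP in the gas phase, in free energy (harmonic, 1 atm), above the reactant at its lowest located minimum. At the geometry level again, going from electronic energy to free energy (harmonic, 1 atm) at B3LYP-D3(BJ)/def2-SVP in the gas phase moves the barrier, counted from the reactant at its lowest located minimum, by 0.3 kcal/mol: the two values count as about the same. The treatment of the low modes after Grimme yields a 23.6 kcal/mol barrier at ωB97M-V/def2-TZVP//B3LYP-D3(BJ)/def2-SVP in the gas phase, in free energy (low modes after Grimme, 1 atm), above the reactant at its lowest located minimum.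

One more choice remains. A standard state fixes the reference pressure or concentration of each species to which a free energy refers, and for dissolved species that reference is a fixed concentration. Changing the reference gives a 23.8 kcal/mol barrier at ωB97M-V/def2-TZVP//B3LYP-D3(BJ)/def2-SVP in the gas phase, in free energy (harmonic, 1 M), above the reactant at its lowest located minimum. With the low modes after Grimme, the same change gives a 23.6 kcal/mol barrier at ωB97M-V/def2-TZVP//B3LYP-D3(BJ)/def2-SVP in the gas phase, in free energy (low modes after Grimme, 1 M), above the reactant at its lowest located minimum.

From where is the count made? The step involves one molecule, so there are no partners to separate. The minimum at the reactant end of the path is a starting point of its own, and from there the calculation has a 23.5 kcal/mol barrier at ωB97M-V/def2-TZVP//B3LYP-D3(BJ)/def2-SVP in the gas phase, in electronic energy, above the minimum at the reactant end of the path.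

Finally, where does the step lead? The step has a reaction energy of 4.7 kcal/mol at B3LYP-D3(BJ)/def2-SVP in the gas phase, in electronic energy, between the minima at the two ends of the path. It also has a reaction energy of -0.7 kcal/mol at ωB97M-V/def2-TZVP//B3LYP-D3(BJ)/def2-SVP in the gas phase, in electronic energy, between the minima at the two ends of the path.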